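The ring of atoms in which the bonds change is the place to begin: at the saddle point of `N#C[C:9]1=[CH:2]CC[CH:4]=[CH:1]1.COC(=O)[C:3]#[C:5]C(F)(F)F>>COC(=O)[C:3]1=[C:5](C(F)(F)F)[C@H:4]2CC[C@@H:2]1[C:9](C#N)=[CH:1]2`, the six reacting atoms C2, C9, C1, C4, C5 and C3 form one ring. In the diene `N#C[C:9]1=[CH:2]CC[CH:4]=[CH:1]1`, a ring of six carbons, C2 is double-bonded to C9, C9 bears the cyano group and is singly bonded to C1, and C1 is double-bonded to C4; two methylene groups close the ring between C4 and C2. In the alkyne `COC(=O)[C:3]#[C:5]C(F)(F)F`, C3 carries the ester group, C5 carries the trifluoromethyl group, and a triple bond joins the two. Reading across the arrow, C2-C3 forms and C4-C5 forms. C9-C1 rises to a double bond, and C2-C9 and C1-C4 each drop to a single bond. C3-C5 is a double bond in the product. In `COC(=O)[C:3]1=[C:5](C(F)(F)F)[C@@H:4]2[CH:1]=[C:9](C#N)[C@H:2]1CC2`, C2 and C4 are linked by three bridges of two carbons each: C3 and C5, C9 and C1, and the two methylene carbons. The step drawn here, read from left to right, is a Diels-Alder reaction with an alkyne as the dienophile. Turning an acyl group about its bond to the alkyne carbon can give more than one saddle point, and this record holds one, so its barrier is not shown to be the lowest; in a check of twelve reactions of ester and ketone alkynes (b3lyp-d3bj with def2-svp, three starts each, one group turned) two or three were found, the next about as high as the lowest on ten.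

The saddle point and the minima on both sides were optimised at B3LYP-D3(BJ)/def2-SVP; every other level here enters as a single point on those structures. How high is the barrier at the level of the geometry? What does each single point assign to this saddle point? And how far does each differ from the level of the geometry? The setting, unless another is named: electronic energy, B3LYP-D3(BJ)/def2-SVP, the gas phase, with a barrier measured from the separated molecules.

The optimised structures themselves carry a barrier that comes to 5.9 kcal/mol above the separated molecules, in electronic energy at B3LYP-D3(BJ)/def2-SVP in the gas phase. The first single point brings a barrier that comes to 12.8 kcal/mol above the separated molecules, in electronic energy at M06-2X/def2-TZVP//B3LYP-D3(BJ)/def2-SVP in the gas phase. The second assigns the step a barrier that comes to 8.1 kcal/mol above the separated molecules, in electronic energy at PBE0-D3(BJ)/def2-TZVP//B3LYP-D3(BJ)/def2-SVP in the gas phase. The third returns a barrier that comes to 12.5 kcal/mol above the separated molecules, in electronic energy at ωB97M-V/def2-TZVP//B3LYP-D3(BJ)/def2-SVP in the gas phase.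

Now the reaction energies, for the two sides of the arrow. The optimised minima carry a reaction energy that comes to -63.7 kcal/mol between the separate, relaxed molecules of the two sides, in electronic energy at B3LYP-D3(BJ)/def2-SVP in the gas phase. From the first single point comes a reaction energy that comes to -58.8 kcal/mol between the separate, relaxed molecules of the two sides, in electronic energy at M06-2X/def2-TZVP//B3LYP-D3(BJ)/def2-SVP in the gas phase. From the second comes a reaction energy that comes to -65.8 kcal/mol between the separate, relaxed molecules of the two sides, in electronic energy at PBE0-D3(BJ)/def2-TZVP//B3LYP-D3(BJ)/def2-SVP in the gas phase. From the third comes a reaction energy that comes to -62.6 kcal/mol between the separate, relaxed molecules of the two sides, in electronic energy at ωB97M-V/def2-TZVP//B3LYP-D3(BJ)/def2-SVP in the gas phase.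

There remain the differences in the barrier against the level of the geometry, taken in the same sequence. For the first single point, in electronic energy in the gas phase, the change from B3LYP-D3(BJ)/def2-SVP to M06-2X/def2-TZVP//B3LYP-D3(BJ)/def2-SVP raises the barrier, counted from the separated molecules, by 6.9 kcal/mol. For the second, in electronic energy in the gas phase, the change from B3LYP-D3(BJ)/def2-SVP to PBE0-D3(BJ)/def2-TZVP//B3LYP-D3(BJ)/def2-SVP raises the barrier, counted from the separated molecules, by 2.2 kcal/mol. For the third, in electronic energy in the gas phase, the change from B3LYP-D3(BJ)/def2-SVP to ωB97M-V/def2-TZVP//B3LYP-D3(BJ)/def2-SVP raises the barrier, counted from the separated molecules, by 6.6 kcal/mol.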